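Methyl member: `C[CH:9]=[C:6]=O.FC(F)[CH:3]=[O:8]>>C[C@@H:9]1[C:6](=O)[O:8][C@H:3]1C(F)F`

Fluoro member: `O=[C:6]=[CH:9]F.FC(F)[CH:3]=[O:8]>>O=[C:6]1[C@H:9](F)[C@@H:3](C(F)F)[O:8]1`

Taken from left to right as drawn, the one reaction is a [2+2] cycloaddition of a ketene with a carbonyl compound to a beta-lactone and so is the other.

The single change between the two: the group on C9 is a methyl group in the methyl member and a fluorine atom in the fluoro member. On the left-hand side of each reaction stand two molecules: a ketene, with C9 doubly bonded to C6 and C6 doubly bonded to its oxygen, and the carbonyl compound, with C3 doubly bonded to O8 and a difluoromethyl group on C3. On the right-hand side stands one molecule, a beta-lactone with a four-membered ring. Going round that ring, the atoms are C9, C6, O8, C3. In both members C9-C3 forms and C6-O8 forms, bonds absent on the left. C9-C6 drops to a single bond, and C3-O8 drops to a single bond; none of the drawn bonds breaks. The changed group sits directly on C9 on each side: at the ketene's end on the left, on a ring carbon on the right, and so on an atom whose bonds change.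

What is compared throughout is the reaction energy at B3LYP-D3(BJ)/def2-SVP in the gas phase; the four numbers rest on the structures optimised at B3LYP-D3(BJ)/def2-SVP, on which the harmonic frequencies are computed at the same level; both reaction energies are defined alike: the difference between the separate, relaxed molecules of the two sides, with the left-hand side subtracted; reaction energies are ranked with their signs, the more negative being the lower, and not ranked at 1.0 kcal/mol or less apart; in the free energies the temperature is 298.15 K and each molecule is an ideal gas at 1 atm; both reactions join two molecules into one; the entropy lost with the free motion of two molecules enters only the free energy, with a plus sign. The reaction energies in electronic energy are -39.9 kcal/mol (the methyl member) and -48.6 kcal/mol (the fluoro member); the two differ by 8.7 kcal/mol, with the fluoro member the lower. The methyl member has a reaction energy of -21.4 kcal/mol in free energy, the fluoro member one of -30.4 kcal/mol, so that the fluoro member lies 9.0 kcal/mol lower. On paper, the fluoro member's reaction forwards and the methyl member's backwards add up to an exchange, whose energy is the fluoro member's reaction energy less the methyl member's. Between electronic energy and free energy the shifts in reaction energy are +18.5 kcal/mol for the methyl member, +18.2 kcal/mol for the fluoro member; the difference was -8.7 kcal/mol and becomes -9.0 kcal/mol: a change of 0.3 kcal/mol. For 461 pairs from 357 reactions of the class, a reaction energy shifts by 18.1 kcal/mol in the median, a difference by 0.3 kcal/mol (sizes only); eight in ten differences change by 0.7 kcal/mol at most; for the 393 pairs that can be ranked in electronic energy, the ranking in free energy is the same in 378, reversed in none and too close to call in 15; that count includes this pair. If the pair is a new one of this class, the difference in free energy can be put equal to the one in electronic energy, a rule that is off by 0.7 kcal/mol or less eight times out of ten; the ranking is kept in 378 of 393 ranked pairs; the 0.3 kcal/mol of a difference compares with 18.1 kcal/mol for a reaction energy on its own: at least double; agreement between the two settings is counted; the accuracy of the harmonic treatment is a separate matter. Held against that rule, this pair's difference changes by 0.3 kcal/mol, within the rule's 0.7 kcal/mol; and the fluoro member keeps the lower reaction energy from electronic energy to free energy.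

How often such an estimate holds was counted on some computed cases of the class; for further cases it may hold less often.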